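`N[C:4](N[C:7](=O)[O:8]O)=[O:3]`

An amino group and the carbonyl oxygen O3 sit on C4, while a second carbonyl oxygen and a peroxy group, attached through O8, sit on C7 in `N[C:4](N[C:7](=O)[O:8]O)=[O:3]>>N[C:4]1([O:8]O)N[C:7](=O)[O:3]1`, where a nitrogen bearing one hydrogen bridges C4 and C7. In this step two carbon-oxygen bonds form, a carbon-oxygen bond breaks and a carbon-oxygen double bond becomes a single bond; the steps of its class, steps that start from one molecule, taken from two public data sets and computed anew, all share this pattern of bonds between the same elements. For the class it counts which bonds change and which of them share an atom, nothing else in the molecule; no member has more than 10 non-hydrogen atoms. The reactant `N[C:4](=[O:3])N[C:7](=O)[O:8]O` is a single open chain that runs from the amino group through C4, the bridging nitrogen, C7 and O8 to a terminal hydroxyl group. Each of its two carbonyl carbons has three heteroatom neighbours: C4 has two nitrogens and O3, and C7 has the bridging nitrogen and two oxygens. In the same step, C7-O8 breaks and C4-O8 forms, C4-O3 drops to a single bond and C7-O3 forms. These four bonds join C4, O8, C7 and O3, and at the transition state the reacting atoms form a ring of four atoms. The product `N[C:4]1([O:8]O)N[C:7](=O)[O:3]1` contains a new ring of four atoms, in which O3 and the bridging nitrogen each link C4 to C7. C4 is now a saturated ring carbon bearing the amino and peroxy groups, and C7 is a ring carbonyl carbon bonded to O3. The two barriers told here count from the minimum at the reactant end of the path; in this class one molecule passes through the saddle point; all at B3LYP-D3(BJ)/def2-SVP in the gas phase, the geometries and harmonic frequencies too. A barrier with zero-point energy is the electronic barrier plus the change in the energy that vibrations retain at absolute zero. This step's barrier goes from 75.6 kcal/mol in electronic energy to 74.4 kcal/mol with zero-point energy: by -1.2 kcal/mol. Over 65 counted steps of the class: a median correction of -1.8 kcal/mol, -3.2 kcal/mol to -1.1 kcal/mol for four in five; this step's correction lies inside that range. With only the electronic barrier of a further step in hand: take off 1.8 kcal/mol, keep 1.4 kcal/mol as margin; at least four of five counted steps lay inside. Here: 73.8 kcal/mol with the median correction, 74.4 kcal/mol by the calculation: 0.6 kcal/mol apart, inside the margin.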